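Which groups stand around the reacting atoms in `COC(OC)[C:8](=[CH2:5])[CH2:7][S@@:6](C)=[O:9]>>COC(OC)[C:8]([CH2:5][O:9][S:6]C)=[CH2:7]`? C8 bears the dimethyl acetal group and sits between two methylene carbons, C5 and C7. C5 is the methylene end of the double bond. C7 is joined to sulfur S6, which carries a methyl group and the oxygen O9.

As drawn, from left to right, this step is a [2,3]-sigmatropic rearrangement of an allylic sulfoxide or selenoxide (the Mislow-Evans type).

Which bonds change? C5-O9 forms and C7-S6 breaks. C8-C7 rises to a double bond. C5-C8 drops to a single bond. S6-O9 drops to a single bond as well. The reacting atoms form a ring of five atoms at the transition state.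

What should the energies look like? From the structures one would expect the sulfoxide to lie below the product, since its sulfur-oxygen bond should be strong and highly polarised. The forecaster reasoned that oxygen in the product would bridge sulfur and carbon through two weaker single bonds. The step should therefore be uphill in electronic energy. The forecaster pictured bond breaking and bond making happening together in an accessible cyclic geometry. The cost of the barrier should come from folding the allyl chain over the sulfur-oxygen unit and from partly losing sulfur-oxygen double-bond character.

How high is the climb? For the energies, the level is ωB97M-V/def2-TZVP//B3LYP-D3(BJ)/def2-SVP in the gas phase and the energies are given in electronic energy, unless something else is named; a barrier is counted from the reactant at its lowest located minimum. The saddle point lies at a barrier in electronic energy above the reactant at its lowest located minimum at ωB97M-V/def2-TZVP//B3LYP-D3(BJ)/def2-SVP in the gas phase that comes to 25.1 kcal/mol. The blind forecast of 22.0 kcal/mol for the barrier in electronic energy above the reactant at its lowest located minimum at ωB97M-V/def2-TZVP//B3LYP-D3(BJ)/def2-SVP in the gas phase came out 3.1 kcal/mol too low.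

What happens to this number on the same geometries at other levels? The barrier in electronic energy above the reactant at its lowest located minimum in the gas phase, always with the saddle point and the minima on both sides as optimised at B3LYP-D3(BJ)/def2-SVP, comes to 12.7 kcal/mol at B3LYP-D3(BJ)/def2-SVP, 14.8 kcal/mol at B3LYP/6-31G(d), 23.9 kcal/mol at M06-2X/def2-TZVP, 22.3 kcal/mol at PBE0-D3(BJ)/def2-TZVP and 25.1 kcal/mol at ωB97M-V/def2-TZVP. Starting from the level of the geometries, going from B3LYP-D3(BJ)/def2-SVP to B3LYP/6-31G(d)//B3LYP-D3(BJ)/def2-SVP, in electronic energy in the gas phase, raises the barrier, counted from the reactant at its lowest located minimum, by 2.1 kcal/mol. In the same comparison, going from B3LYP-D3(BJ)/def2-SVP to PBE0-D3(BJ)/def2-TZVP//B3LYP-D3(BJ)/def2-SVP, in electronic energy in the gas phase, raises the barrier, counted from the reactant at its lowest located minimum, by 9.6 kcal/mol. The remaining comparison states that going from B3LYP-D3(BJ)/def2-SVP to M06-2X/def2-TZVP//B3LYP-D3(BJ)/def2-SVP, in electronic energy in the gas phase, raises the barrier, counted from the reactant at its lowest located minimum, by 11.2 kcal/mol.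

What does a continuum medium do to the climb? In the first treatment, going from the gas phase to a conductor-like polarizable continuum model of acetonitrile at B3LYP-D3(BJ)/def2-SVP, in electronic energy, raises the barrier, counted from the reactant at its lowest located minimum, by 2.8 kcal/mol. In the second, going from the gas phase to the SMD (solvation model based on density) continuum model of acetonitrile at B3LYP-D3(BJ)/def2-SVP, in electronic energy, raises the barrier, counted from the reactant at its lowest located minimum, by 1.9 kcal/mol. The third states that going from the gas phase to a conductor-like polarizable continuum model of toluene at B3LYP-D3(BJ)/def2-SVP, in electronic energy, raises the barrier, counted from the reactant at its lowest located minimum, by 1.5 kcal/mol. Finally, going from the gas phase to the SMD (solvation model based on density) continuum model of toluene at B3LYP-D3(BJ)/def2-SVP, in electronic energy, moves the barrier, counted from the reactant at its lowest located minimum, by 0.7 kcal/mol, which counts as about the same.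

Where does the step lead? The calculation assigns the path a -6.8 kcal/mol reaction energy in electronic energy between the minima at the two ends of the path at B3LYP-D3(BJ)/def2-SVP in the gas phase. It also assigns the path a 1.7 kcal/mol reaction energy in electronic energy between the minima at the two ends of the path at ωB97M-V/def2-TZVP//B3LYP-D3(BJ)/def2-SVP in the gas phase. The two sides show a 0.7 kcal/mol reaction energy in electronic energy between the separate, relaxed molecules of the two sides at ωB97M-V/def2-TZVP//B3LYP-D3(BJ)/def2-SVP in the gas phase. The blind forecast of 7.0 kcal/mol for the reaction energy in electronic energy between the separate, relaxed molecules of the two sides at ωB97M-V/def2-TZVP//B3LYP-D3(BJ)/def2-SVP in the gas phase came out 6.3 kcal/mol too high.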